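Start with what sits around the reacting atoms in the ether `Clc1cccc([C@@H:3]([C:4]#[CH:7])[O:1][CH:8]=[CH2:6])c1`. C3 is both benzylic and propargylic: it carries one hydrogen, a meta-chlorophenyl ring, the ethynyl group through C4, and the oxygen O1, and it is drawn as a stereocentre. O1 is the ether oxygen, and its other neighbour is a vinyl group, with C8 on the oxygen and C6 as the methylene end. At the other end of the alkyne, C7 bears one hydrogen. C4 bears none. The chlorine stands on the aromatic ring, meta to the ring carbon that holds C3, and it is on none of the reacting atoms.

The product as drawn is `Clc1cccc([CH:3]=[C:4]=[CH:7][CH2:6][CH:8]=[O:1])c1`.

The step drawn here, read from left to right, is a propargyl Claisen-type [3,3]-sigmatropic rearrangement to an allene.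

Now go through the two structures atom by atom. In the ether, a chain of six atoms runs from C6 through C8, O1, C3 and C4 to C7. One bond forms: C6-C7, which joins the two ends of that chain. One bond breaks: O1-C3, which links the ether oxygen to the benzylic carbon. The four bonds that remain in the chain stay in place and change their order. C8-O1 rises to a double bond, and C6-C8 drops to a single bond, which turns the vinyl ether end into an aldehyde. C3-C4 rises to a double bond, and C4-C7 goes from a triple bond to a double bond, which turns the alkyne into an allene.

No hydrogen changes its atom. C3 keeps its hydrogen and its aromatic ring and becomes one end of the allene, with C4 at the centre and C7 at the other end. C7 keeps its hydrogen and now carries C6 as well. C6 is a methylene group between the allene and the aldehyde carbon C8, which keeps its own hydrogen. The aromatic ring and its chlorine come through unchanged, and the allene is drawn with no stereo mark. At the saddle point, the reacting atoms O1, C3, C4, C7, C6 and C8 form a ring of six atoms.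

Counted from the minimum at the reactant end of the path, the energies are electronic, at B3LYP-D3(BJ)/def2-SVP in the gas phase; how far a bond has come is measured by the share made of its change in Wiberg bond order from end to end of the path.

23.0 kcal/mol up to the saddle point, -29.1 kcal/mol from end to end of the path.

At the saddle point C6-C7 measures 2.43 Å (bond order 0.23) and O1-C3 measures 1.89 Å (bond order 0.44).

At the saddle point the two forming and breaking bonds have come 38% of their way on the mean; its class, 120 steps computed alike, has a median of 38%, with eight of ten from 32% to 41%: this step lies inside that span.

Up to a reaction energy of -24.9 kcal/mol, their median, these steps make up the more downhill half, with saddle points at a median of 37%; the other half at 40%: in this class the bonds have come less far at the saddle points of the more downhill steps; this step is of the more downhill half.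

Beside two other classes computed alike, from the most downhill on, each with its median reaction energy and the median of how far the bonds have come at its saddle points: 1,461 steps of the kind a 1,3-dipolar cycloaddition of a nitrile oxide to an alkene: -34.6 kcal/mol, 26%; this step's own class, 120 steps: -24.9 kcal/mol, 38%; 152 steps of the kind a [1,5]-sigmatropic shift of a silyl group around a cyclopentadiene ring: +1.4 kcal/mol, 51%. At the more reliable ωB97M-V/def2-TZVP the median reaction energy for the 1,3-dipolar cycloaddition of a nitrile oxide to an alkene would be about -45 kcal/mol in place of -34.6 kcal/mol.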